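`CO[C:3]1=[CH:5][CH:9]=[CH:1]C1.CC(=O)OC[CH:4]=[O:2]`

Six atoms make up the ring in which the bonds change at the saddle point of this step, C1, C9, C5, C3, O2 and C4, and the drawn reaction tells me where each of them comes from: `CO[C:3]1=[CH:5][CH:9]=[CH:1]C1.CC(=O)OC[CH:4]=[O:2]>>CO[C@:3]12C[C@H:1]([CH:9]=[CH:5]1)[C@@H:4](COC(C)=O)[O:2]2`. The molecule on the left is a five-membered carbon ring with a methoxy group on C3, and its double bonds are C5-C3 and C1-C9. Its partner is an aldehyde: C4 carries the acetoxymethyl group and is double-bonded to O2. Reading across the arrow, C1-C4 forms and C3-O2 forms. C1-C9 drops to a single bond, C5-C3 drops to a single bond, C4-O2 drops to a single bond, and C9-C5 rises to a double bond. The step drawn here, read from left to right, is a hetero-Diels-Alder reaction of a diene with a heterodienophile. The saddle point is exo, with the acetoxymethyl group as the reference group.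

The structures of the saddle point and of the minima on both sides were optimised at B3LYP-D3(BJ)/def2-SVP. Every other level here is a single-point energy on those structures. When a paper quotes a barrier, I want the level beside it. How high is this barrier at the level of the optimisation? What reaction energy stands beside it? And how far does each number differ at the other two levels?

Energies are given in electronic energy at B3LYP-D3(BJ)/def2-SVP in the gas phase and a barrier is counted from the separated molecules, unless something else is named. The climb to this saddle point comes out as a 7.0 kcal/mol barrier at B3LYP-D3(BJ)/def2-SVP in the gas phase, in electronic energy, above the separated molecules. Across the whole step the calculation finds a -13.8 kcal/mol reaction energy at B3LYP-D3(BJ)/def2-SVP in the gas phase, in electronic energy, between the separate, relaxed molecules of the two sides.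

The next level to read shares its basis set with the level of the optimisation and has another functional. For the climb it has a 10.0 kcal/mol barrier at ωB97X-D/def2-SVP//B3LYP-D3(BJ)/def2-SVP in the gas phase, in electronic energy, above the separated molecules. For the whole step it has a -18.4 kcal/mol reaction energy at ωB97X-D/def2-SVP//B3LYP-D3(BJ)/def2-SVP in the gas phase, in electronic energy, between the separate, relaxed molecules of the two sides. Set against B3LYP-D3(BJ)/def2-SVP, ωB97X-D/def2-SVP//B3LYP-D3(BJ)/def2-SVP raises the barrier, counted from the separated molecules, by 3.0 kcal/mol; both barriers are in electronic energy in the gas phase.

The remaining level keeps the functional of the one before it and has another basis set. Here the climb stands at a 12.8 kcal/mol barrier at ωB97X-D/6-311+G(d,p)//B3LYP-D3(BJ)/def2-SVP in the gas phase, in electronic energy, above the separated molecules. Across the step it gives a -13.9 kcal/mol reaction energy at ωB97X-D/6-311+G(d,p)//B3LYP-D3(BJ)/def2-SVP in the gas phase, in electronic energy, between the separate, relaxed molecules of the two sides. Set against B3LYP-D3(BJ)/def2-SVP, ωB97X-D/6-311+G(d,p)//B3LYP-D3(BJ)/def2-SVP raises the barrier, counted from the separated molecules, by 5.8 kcal/mol; both barriers are in electronic energy in the gas phase.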